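On seeing `CS(=O)(=O)[N:4]=[N+:9]=[N-:8].c1coc(C[C:5]#[CH:7])n1>>CS(=O)(=O)[n:4]1[n:9][n:8][c:5](Cc2ncco2)[cH:7]1`, the forecaster thought at once of the sulfonyl group on N4. The forecaster reasoned that this group should pull electron density strongly out of the azide. It expected the empty orbitals of the azide to sit lower for that reason, and a more electrophilic dipole should result.

What do the structures themselves show? As drawn, from left to right, this step is a 1,3-dipolar cycloaddition of an azide to an alkyne. Partner A is `CS(=O)(=O)[N:4]=[N+:9]=[N-:8]`, which bears N4, N8 and N9, and partner B is `[CH:7]#[C:5]Cc1ncco1`, which bears C5 and C7. The azide chain runs N4, N9, N8, with the sulfonyl group on N4 and N8 at the free end. In partner B, C7 carries the terminal hydrogen, and C5 carries a methylene group that leads to an oxazole ring. Two bonds form, N4-C7 and N8-C5. The sulfonyl group stays on N4 and the methylene group stays on C5. The product as drawn holds a new ring of five atoms.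

How high should the climb be? The forecaster reasoned that the sulfonyl group would bring the barrier down relative to a plain azide. It thought the alkyne would offer little help from its side. The forecaster judged that a methylene-linked oxazole would perturb the triple bond only weakly. The forecaster concluded that the alkyne would behave essentially as an unactivated terminal one. From these two considerations the forecaster inferred a figure for the barrier.

Which of the two new bonds should stand further along? The forecaster reasoned that C7 would be the more open and more polarizable end of the alkyne. It thought the bond from C7 to N4 should be the more advanced one at the saddle point. The forecaster judged that C5 would be less exposed, and it reasoned that N8-C5 should trail slightly. The forecaster inferred a length for each.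

Where on the path should the saddle point lie? The forecaster pictured neither new bond close to finished. It thought the alkyne should not yet have bent far toward its product geometry. The forecaster concluded that the transition state would be central.

The calculation takes up these questions in the same sequence. Unless something else is named, barriers are counted from the complex of the two partners and given in electronic energy, in the gas phase, at ωB97M-V/def2-TZVP//B3LYP-D3(BJ)/def2-SVP. On the height of the climb, it arrives at a 23.8 kcal/mol barrier above the complex of the two partners, in electronic energy at ωB97M-V/def2-TZVP//B3LYP-D3(BJ)/def2-SVP in the gas phase. The blind forecast of 24.0 kcal/mol for the barrier in electronic energy above the complex of the two partners at ωB97M-V/def2-TZVP//B3LYP-D3(BJ)/def2-SVP in the gas phase lies 0.2 kcal/mol over the calculated value and counts as a hit. Past the saddle point the path runs on to a reaction energy that comes to -63.2 kcal/mol between the minima at the two ends of the path, in electronic energy at ωB97M-V/def2-TZVP//B3LYP-D3(BJ)/def2-SVP in the gas phase.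

Now the geometry of the saddle point. The optimised structure has a single imaginary frequency of 418i cm-1. In that motion, N4-C7 makes up 43% of the stretching of the two forming bonds in the imaginary mode, and N8-C5 makes up 57% of the stretching of the two forming bonds in the imaginary mode. At the substituted end of the azide the structure shows N4-C7 at 2.18 Å at the transition state. The forecast of 2.15 Å for N4-C7 is 0.03 Å shorter than the calculated value and counts as a hit. The other end of the azide shows N8-C5 at 2.19 Å. The forecast of 2.25 Å for N8-C5 is 0.06 Å longer than the calculated value and counts as a hit. The path ends with N4-C7 at 1.37 Å at the product end of the path and N8-C5 at 1.37 Å.

The electrons give a further view of the saddle point. Bond orders are Wiberg bond orders in the IAO basis and charges are IAO charges, at B3LYP-D3(BJ)/def2-SVP. The new bonds carry an N4-C7 bond order of 0.28 at the transition state and an N8-C5 bond order of 0.29. Inside the two partners the calculation has an N9-N8 bond order of 2.18 and a C7-C5 bond order of 2.54. Partner A has taken up 0.06 e of charge at the transition state, and partner B has given up 0.06 e of charge at the transition state. The path begins with N4 with a charge of -0.53 e at the reactant end of the path and C7 with a charge of -0.23 e. The saddle point has N4 with a charge of -0.46 e at the transition state and C7 with a charge of -0.17 e.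

How far along, then, is the saddle point? The two forming bonds have made 22% of their change in bond order on average. N4-C7 and N8-C5 are about equally far along at the transition state, with a synchronicity of 1.00 at the transition state. Along the path N4-C7 and N8-C5 change together, and the path has a single stage. The blind forecast that the transition state would be central does not hold: the transition state is early.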